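Take a look at the drawing with me: `N#CC[N:3]=[N+:7]=[N-:2].c1cc([C:4]#[CH:8])ccn1>>N#CC[n:3]1[n:7][n:2][cH:8][c:4]1-c1ccncc1`. On one side you have the alkyne `[CH:8]#[C:4]c1ccncc1`, with a pyridyl ring on C4 and a hydrogen on C8. On the other side stands the azide `N#CC[N:3]=[N+:7]=[N-:2]`, with a cyanomethyl group on N3. Two bonds form, N3-C4 and N2-C8. The product `N#CC[n:3]1[n:7][n:2][cH:8][c:4]1-c1ccncc1` has a five-membered ring. What do we change? Only the group on N3, and the second azide is `C[Si](C)(C)N=[N+]=[N-]`, with trimethylsilyl there. That group sits directly on an atom that takes a new bond, and in the product it stands next to the pyridyl ring on C4.

What would you expect from the structures alone? The forecaster reasoned that the pyridyl ring would withdraw density from the alkyne. It reasoned that the barrier would depend on how well the azide could donate into the empty pi orbital of the alkyne. The cyano group was expected to pull density out of the azide. Silicon was expected to push density toward N3. The forecaster judged that repulsion with the pyridyl ring would weigh less than this electronic advantage. The forecaster concluded that the trimethylsilyl member would have the lower barrier by a gap that it estimated.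

Before any energy, here is the convention: unless something else is named, barriers are counted from the separated molecules and given in electronic energy, in the gas phase, at ωB97M-V/def2-TZVP//B3LYP-D3(BJ)/def2-SVP. The blind forecast that the trimethylsilyl member would have the lower barrier does not hold: the barrier in electronic energy above the separated molecules at ωB97M-V/def2-TZVP//B3LYP-D3(BJ)/def2-SVP in the gas phase for the trimethylsilyl member, 20.2 kcal/mol, is higher than that for the cyanomethyl member, 17.3 kcal/mol. As for the size of the gap, the blind forecast of 2.0 kcal/mol for the gap by which the trimethylsilyl member would lie below the other, both barriers taken in electronic energy above the separated molecules at ωB97M-V/def2-TZVP//B3LYP-D3(BJ)/def2-SVP in the gas phase, came out 4.9 kcal/mol too large.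

What, then, does swapping the group do to the barrier? The barrier in electronic energy above the separated molecules at ωB97M-V/def2-TZVP//B3LYP-D3(BJ)/def2-SVP in the gas phase of the trimethylsilyl member lies 2.9 kcal/mol above that of the cyanomethyl member.

Now you turn to the transition state of each member, and one definition comes in here: by bond order is meant the Wiberg bond order in the IAO basis, at B3LYP-D3(BJ)/def2-SVP. Where on the path does it stand? The transition state is early in both members. The changed group stands on N3. The bond to ask about next is N3-C4, then N2-C8. How far has each come? The two members are about the same in the mean share of their change in bond order that the two forming bonds have made, the share of its change in bond order that N3-C4 has made, the share of its change in bond order that N2-C8 has made and the synchronicity, all at the transition state.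

Where does the step end? At the product end, the reaction energy in electronic energy between the separate, relaxed molecules of the two sides at ωB97M-V/def2-TZVP//B3LYP-D3(BJ)/def2-SVP in the gas phase for the trimethylsilyl member, -66.0 kcal/mol, is higher than that for the cyanomethyl member, -72.9 kcal/mol.

One more look at the barriers, with the energies taken at the geometry's own method: the barrier in electronic energy above the separated molecules at B3LYP-D3(BJ)/def2-SVP in the gas phase for the cyanomethyl member, 11.5 kcal/mol, is lower than that for the trimethylsilyl member, 14.2 kcal/mol.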